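I begin with what the forecaster could see. It saw the structures, the bonds that change, the level and the medium. It saw no number of the calculation. I write the step down as it stood in front of it: `F[C:7]([CH:4]=[CH2:5])=[CH2:2].N#C[C:1]#[CH:9]>>N#C[C:1]1=[CH:9][CH2:5][CH:4]=[C:7](F)[CH2:2]1`.

As drawn, from left to right, this step is a Diels-Alder reaction with an alkyne as the dienophile.

Partner A is `[CH2:5]=[CH:4][C:7](=[CH2:2])F`, which bears C2, C4, C5 and C7, and partner B is `[CH:9]#[C:1]C#N`, which bears C1 and C9. I read the drawing atom by atom. C2, C7, C4 and C5 form a chain. Fluorine sits on C7. C1 carries the cyano group and is triple-bonded to C9. Two bonds form, C5-C9 and C2-C1. That closes a ring of six atoms. C4-C7 rises to a double bond. C5-C4 and C7-C2 each drop to a single bond. C9-C1 drops to a double bond.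

Now I follow the forecaster. It reasoned that the cyano group on C1 should make C9 the more electrophilic end of the alkyne. It reasoned that the fluorine on C7 should push density onto C2. It thought that pairing C2 with C1 would be an imperfect electronic match. The forecaster reasoned that the cyano group should lower the barrier against an unactivated alkyne. It expected alkynes to be somewhat poorer partners than comparable alkenes. It expected the mismatch to cost a little as well. The forecaster expected the bond to the electrophilic C9 to run ahead. It expected C5-C9 to be the shorter forming bond and C2-C1 the longer. It expected a central transition state, neither early nor late.

That is the whole forecast. I turn to the calculation and take one thing at a time. For all that comes now, unless the sentence names something else, read every energy as electronic energy at ωB97M-V/def2-TZVP on geometries from B3LYP-D3(BJ)/def2-SVP in the gas phase and every barrier as measured from the separated molecules.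

I start with the orbitals of the two molecules. The calculation places the HOMO of partner A at -6.6 eV at B3LYP-D3(BJ)/def2-SVP and the LUMO of partner B at -1.7 eV at B3LYP-D3(BJ)/def2-SVP. Partner B has the HOMO of partner B at -8.6 eV at B3LYP-D3(BJ)/def2-SVP, and partner A has the LUMO of partner A at -1.3 eV at B3LYP-D3(BJ)/def2-SVP. The gap from the HOMO of partner A to the LUMO of partner B at B3LYP-D3(BJ)/def2-SVP, 4.9 eV, is smaller than the gap from the HOMO of partner B to the LUMO of partner A at B3LYP-D3(BJ)/def2-SVP, 7.3 eV.

What does it cost to reach the saddle point? I split the climb into its parts. The 15.6 kcal/mol of electronic energy to distort partner A, the 11.8 kcal/mol of electronic energy to distort partner B and the electronic interaction energy of -12.0 kcal/mol between them add up to the barrier of 15.4 kcal/mol in electronic energy above the separated molecules at B3LYP-D3(BJ)/def2-SVP in the gas phase. Then comes a barrier that comes to 21.4 kcal/mol in electronic energy above the separated molecules at ωB97M-V/def2-TZVP//B3LYP-D3(BJ)/def2-SVP in the gas phase. The blind forecast of 21.0 kcal/mol for the barrier in electronic energy above the separated molecules at ωB97M-V/def2-TZVP//B3LYP-D3(BJ)/def2-SVP in the gas phase lies 0.4 kcal/mol under the calculated value and counts as a hit. Across the whole step the calculation has a reaction energy of -67.7 kcal/mol in electronic energy between the separate, relaxed molecules of the two sides at ωB97M-V/def2-TZVP//B3LYP-D3(BJ)/def2-SVP in the gas phase.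

Now I look at the geometry of the saddle point. The optimised structure has a C5-C9 distance of 2.12 Å at the transition state. The forecast of 2.21 Å for C5-C9 is 0.09 Å longer than the calculated value and counts as a hit. On the other side of the ring it has a C2-C1 distance of 2.52 Å. The forecast of 2.31 Å for C2-C1 is 0.21 Å shorter than the calculated value. The product end supplies the reference, with a C5-C9 distance of 1.50 Å at the product end of the path and a C2-C1 distance of 1.51 Å.

Next I turn to the electrons. The bond orders are of Wiberg's kind, in the IAO basis and the charges are IAO charges, at B3LYP-D3(BJ)/def2-SVP. The new bonds show C5-C9 with a bond order of 0.38 at the transition state and C2-C1 with a bond order of 0.20. In partner A I read C4-C7 with a bond order of 1.27, C5-C4 with a bond order of 1.52 and C7-C2 with a bond order of 1.58. Partner B has C9-C1 with a bond order of 2.39. Partner A has given up 0.13 e of charge at the transition state, and partner B has taken up 0.13 e of charge at the transition state. Along the path the bonds change in one stage.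

How far along is the saddle point? I take each new bond in turn. C5-C9 stands at 36% of its change in bond order at the transition state, and C2-C1 stands at 20% of its change in bond order. On average the two forming bonds stand at 28% of their change in bond order. The blind forecast that the transition state would be central does not hold: the transition state is early.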